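Two small molecules meet in `[H]/N=[CH:1]\[C:7](=O)O.[H]/[N:2]=[C:9](\C)N>>[H]/N=[CH:1]\[C@:9](C)(N)[NH:2][C:7](=O)O`. On the left, C1 carries one hydrogen and a double bond to a nitrogen, and it is joined to C7, the carbon of a carboxyl group. In the other molecule, C9 carries a methyl group and an amino group and is doubly bonded to N2, which bears one hydrogen. On the right, C9 carries the methyl group, the amino group, C1 and N2, while N2 bears the carboxyl group through C7. The double bond from C1 to its nitrogen stands on both sides.

Reading across the arrow, C9-C1 and N2-C7 are new bonds, C7-C1 breaks, and C9-N2 drops to a single bond. At the saddle point the reacting atoms C1, C7, N2 and C9 form a ring of four atoms. That saddle point and the minima on both sides were optimised at B3LYP-D3(BJ)/def2-SVP, in gas phase, and every other level here is a single point on those geometries.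

How high does this saddle point lie, and how far does the number differ from one level to the next? Energies are given in electronic energy at B3LYP-D3(BJ)/def2-SVP in the gas phase, unless something else is named, and a barrier is counted from the separated molecules. For this step the calculation gives a barrier of 50.8 kcal/mol in electronic energy above the separated molecules at B3LYP-D3(BJ)/def2-SVP in the gas phase.

The next single point leaves out the dispersion term. It comes to a barrier of 58.1 kcal/mol in electronic energy above the separated molecules at B3LYP/def2-SVP//B3LYP-D3(BJ)/def2-SVP in the gas phase. At B3LYP-D3(BJ)/def2-SVP, in electronic energy, the D3(BJ) dispersion term lowers the barrier, counted from the separated molecules, by 7.3 kcal/mol.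

The remaining single point uses another functional and another basis set at once. Here the saddle point stands at a barrier of 56.0 kcal/mol in electronic energy above the separated molecules at M06-2X/def2-TZVP//B3LYP-D3(BJ)/def2-SVP in the gas phase. Going from B3LYP-D3(BJ)/def2-SVP to M06-2X/def2-TZVP//B3LYP-D3(BJ)/def2-SVP, in electronic energy in the gas phase, raises the barrier, counted from the separated molecules, by 5.2 kcal/mol.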